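Look at the two structures the way the forecaster did, with nothing but the drawings to go on. The forecaster thought at once of a dipole meeting an alkene, with two new bonds closing a ring. To keep the names straight, partner A is `COC(=O)[C:9](C#N)=[N+:7]=[N-:6]`, which bears N6, N7 and C9, and partner B is `[CH2:1]=[CH:8]SC`, which bears C1 and C8. On the drawing, C9 bears an ester group and a cyano group, and C8 bears a thiomethyl group. C9-C8 forms and N6-C1 forms, and the ring of the product has five atoms.

How did the reasoning go from there? The forecaster reasoned that the two groups on C9 would make the dipole electron-poor, with its empty orbital expected to be largest on N6. It reasoned that the thiomethyl group would push electron density toward C1, so that the filled orbital of the alkene should be largest there. The forecaster concluded that the contact between N6 and C1 would be the main one, so that this pair should stand closer at the saddle point than C9 and C8. It thought that sulfur could steady positive character on C8, which would let C8 stay away from C9. And the barrier? The forecaster judged that the two molecules would be electronically well matched, so the climb from their complex was expected to be easy. It expected the saddle point to come early, with the ring still open and both new bonds expected to be longer than in the product.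

Now to the calculation, starting with geometry. Where do the ring-closing atoms stand? In the optimised saddle point, whose reacting atoms form a ring of five atoms, with the ester carbonyl group s-trans to the C9-N7 double bond, you find C9-C8 at 2.41 Å at the transition state. On this distance, the forecast of 2.55 Å for C9-C8 came out 0.14 Å too long, which counts as a hit. For reference, the finished ring has C9-C8 at 1.56 Å at the product end of the path. The other contact is the one to nitrogen, and the saddle point shows N6-C1 at 1.95 Å at the transition state. The forecast of 2.15 Å for N6-C1 came out 0.20 Å too long. The ring itself ends with N6-C1 at 1.47 Å at the product end of the path.

How far have the bonds come, counted in bond order? A word on terms: by bond order is meant the Wiberg bond order in the IAO basis, by charge the IAO charge, at B3LYP-D3(BJ)/def2-SVP. By that count, C9-C8 has made 27% of its change in bond order at the transition state, and N6-C1 has made 50% of its change in bond order. You can also take both at once: on average the two forming bonds stand at 39% of their change in bond order. Concerning the position of the saddle point on the path, the blind forecast that the transition state would be early holds: this is an early transition state.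

What does it cost each molecule to reach that shape? You need a convention for energies here: the level is ωB97M-V/def2-TZVP//B3LYP-D3(BJ)/def2-SVP in the gas phase and the energies are given in electronic energy, unless something else is named; a barrier is counted from the complex of the two partners. Splitting the climb into its parts, the 28.4 kcal/mol of electronic energy to distort partner A, the 9.1 kcal/mol of electronic energy to distort partner B and the electronic interaction energy of -25.0 kcal/mol between them add up to the barrier of 12.5 kcal/mol in electronic energy above the separated molecules at B3LYP-D3(BJ)/def2-SVP in the gas phase. The path ends in the ring with a reaction energy in electronic energy between the minima at the two ends of the path at ωB97M-V/def2-TZVP//B3LYP-D3(BJ)/def2-SVP in the gas phase that comes to -20.1 kcal/mol. How high is the climb from the complex? The calculation gives a 26.3 kcal/mol barrier in electronic energy above the complex of the two partners at ωB97M-V/def2-TZVP//B3LYP-D3(BJ)/def2-SVP in the gas phase. Against that figure, the blind forecast of 11.0 kcal/mol for the barrier in electronic energy above the complex of the two partners at ωB97M-V/def2-TZVP//B3LYP-D3(BJ)/def2-SVP in the gas phase came out 15.3 kcal/mol too low.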